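I start with what is drawn: `CC(=O)N[C@H]1/C(=N/NC(=S)Nc2ccccc2)O[C@H](CO)[C@@H](O)[C@@H]1[OH:1].Cn1cc[n+:8]([C:3](C)=O)c1.CC(C)[C:6](=O)[O-:7]>>CC(=O)N[C@H]1/C(=N/NC(=S)Nc2ccccc2)O[C@H](CO)[C@@H](O)[C@@H]1[O:1][C:3](C)=O.CC(C)[C:6](=O)[OH:7].Cn1cc[n:8]c1`. The forecaster was given the structures, the changing bonds, the method and the questions, but no number. The forecaster reasoned that the isobutyrate would pull H1 off O1 while O1 attacked C3.

The step is an acyl transfer from an acyl imidazolium ion to an alcohol, with a carboxylate taking the proton.

I read the drawing for myself. C3 is the acetyl carbon, bonded to N8 of the methylimidazolium ring. That ring bears the positive charge. O1 is a hydroxyl oxygen of the substrate and carries H1. Its carbon is bonded to the ring carbon with the acetamido group on one side and to a carbon with another hydroxyl on the other. O7 is an oxygen of the isobutyrate, which bears the negative charge. In the products O1 carries the acetyl group, O7 carries the former H1, and the methylimidazole is neutral.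

How high should the barrier be? The forecaster pictured the reactants as a tight ion pair. It expected the carboxylate to lie against the cationic ring and the acetyl group. It reasoned that giving up this attraction would be the main cost of the climb. The forecaster argued that the carboxylate would have to turn toward H1. It expected O1 to reach C3 with some difficulty between its two neighbouring groups. The forecaster judged the acetyl carbon very reactive and the bare carboxylate a strong base in the gas phase. It concluded with one figure for the barrier.

What should the transition state look like? The forecaster reasoned that O1 would become a nucleophile only as it gave up H1. It expected H1 to lie closer to O7 than to O1. The carboxylate should be basic enough for that in the gas phase. The forecaster expected H1-O7 to stay longer than a normal hydroxyl bond in the acid. The forecaster thought C3-N8 long and weak in the acyl imidazolium. It expected C3-N8 to stretch further as C3 pyramidalised under attack. The forecaster reasoned that so exothermic a step should have a fairly early transition state for the departure of the leaving group. It pictured a tetrahedral-like C3 with C3-N8 only partly broken.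

Now I turn to the calculation.

The source of both geometries and energies is OrbMol v2 (a neural network potential). The potential imitates ωB97M-V/def2-TZVPD. Every electronic energy includes a correction from a small network trained on similar steps at the potential's target DFT level.

Counting starts at the reactant-side minimum, in gas-phase electronic energy; at the reactant end the molecules lie together as a single complex.

I ask for the climb and commit to one number. The step has a 4.9 kcal/mol barrier. The blind guess of 12.0 kcal/mol for the barrier proved 7.1 kcal/mol too high. The start is one located arrangement of the partners, in one conformer, which need not be the lowest.

For the overall energy I note an energy change of -21.2 kcal/mol between the minima at either end, the products staying together as one complex.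

Next I go through the bonds one at a time. Wiberg bond orders come from GFN2-xTB.

I take the proton's old bond. The hydroxyl shows O1-H1 at 1.01 Å at the start of the path and O1-H1 measuring 1.35 Å at the saddle, with a bond order of 0.25 for O1-H1.

Now the proton's new bond. The acid's hydroxyl gives H1-O7 measuring 0.98 Å in the path's last minimum, next to a bond order of 0.58 for H1-O7 in the transition structure and H1-O7 measuring 1.10 Å at the transition state. The guess of 1.15 Å for H1-O7 turned out 0.05 Å too long.

The carboxylate carbon shows a bond order of 1.29 for C6-O7.

For the new ester bond I write down O1-C3 measuring 2.09 Å at the transition state, a bond order of 0.25 for O1-C3 and O1-C3 measuring 1.37 Å at the product end of the path.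

One bond remains, the one to the imidazole ring. It gives a C3-N8 length of 1.45 Å at the reactant end, next to a bond order of 0.87 for C3-N8 in the transition state and C3-N8 measuring 1.49 Å in the transition state. The forecast of 1.62 Å for C3-N8 came out 0.13 Å too long. Zero-point energy is left out of the electronic energies, while a hydrogen moves in this step. The path ends with the imidazole off the carbon, and a shallow adduct in between cannot be ruled out at the reference level.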